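Look at `c1ccc([C:7]2=[CH:4][CH:2]=[CH:6][C@H:8]2[SiH3:3])nc1>>c1ccc([C@@:7]2([SiH3:3])[CH:8]=[CH:6][CH:2]=[CH:4]2)nc1`: Si3-C7 has to form, and Si3-C8 has to break. As drawn, from left to right, this step is a [1,5]-sigmatropic shift of a silyl group around a cyclopentadiene ring. What is the reactant? It is a five-membered carbon ring made of C7, C4, C2, C6 and C8. As drawn, the ring holds two double bonds, C7-C4 and C2-C6, joined through the single bond C4-C2. C8 is the one saturated ring carbon: it bears a hydrogen and the silyl group, and its ring neighbours are C6 and C7. And what does C7 carry? It carries a pyridine ring, attached through the pyridine carbon next to the nitrogen, and it has no hydrogen. C4, C2 and C6 each bear one hydrogen, on both sides of the arrow. Si3 bears three hydrogens, also on both sides. So the silyl group has to pass between two direct neighbours in the ring, from C8 to C7. What happens to the ring's double bonds? C7-C4 drops to a single bond. C2-C6 drops to a single bond. C4-C2 rises to a double bond. C8-C6 rises to a double bond. None of the pyridine atoms carries a label, and the ring of five carbons stays closed. What is new in the product? Its saturated ring carbon is C7, which bears the silyl group and the pyridine ring, and C8 now bears its hydrogen alone as a member of the new diene. Counted from the reactant at its lowest located minimum: electronic energies, gas phase, geometries from B3LYP-D3(BJ)/def2-SVP throughout. From B3LYP-D3(BJ)/def2-SVP to ωB97M-V/def2-TZVP this step's barrier goes from 18.1 kcal/mol to 15.3 kcal/mol: by -2.8 kcal/mol. Of its class 212 steps are computed alike: for them that move has a median of -1.7 kcal/mol, and eight of ten lie between -2.6 kcal/mol and -1.3 kcal/mol: this step lies under the lower end of that span. What to allow for on a next step of this class computed alike: 0.9 kcal/mol around the barrier at B3LYP-D3(BJ)/def2-SVP with the class's median added, as in eight of ten or more of these steps. Held against this step: the sum, 16.4 kcal/mol, lies 1.1 kcal/mol from the barrier at ωB97M-V/def2-TZVP, 15.3 kcal/mol: outside the allowance.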